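Which bonds have to be made and broken in `c1cncc([C:2]#[N+:10][N-:8][C:3]2=[C:5]([CH3:4])CCC2)c1>>c1cncc(/[CH:2]=[N:10]/[N:8]=[C:3]2/CCC[C:5]2=[CH2:4])c1`, and what stands at the reacting atoms on each side of the arrow?

The step drawn here, read from left to right, is a [1,6] shift of hydrogen from a methyl group, cis to the dipole on the far carbon of the vinyl group, to the nitrile carbon of an N-vinyl nitrile imine, giving an azine. This shift is one of two rival steps of this nitrile imine, and this calculation does not show it to beat the other, ring closure to a 4H-pyrazole.

The bond to be made is H4-C2, and the bond to be broken is H4-C4. The reactant is a nitrile imine whose chain runs from C2 through N10 to N8. C2 is triply bonded to N10, which bears the formal positive charge. N8 bears the formal negative charge and is singly bonded to both N10 and C3. C2 also carries a pyridine ring, attached at a ring carbon that has one other carbon between it and the ring nitrogen, and C2 has no hydrogen of its own. C3 and C5 are the two ends of the double bond of a cyclopentene. That carbocycle has five members. C5 bears the methyl group, C4, and H4 is one of the three hydrogens on C4.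

The product is an azine with no formal charges. H4 passes from C4 to C2, where it stands as the one hydrogen on that carbon, beside the pyridine ring. N10-C2 drops from a triple to a double bond, and C3-N8 rises to a double bond. C5-C3 drops to a single bond, and C4-C5 rises to a double bond. C4 is now a methylene end with two hydrogens, outside the carbocycle.

One set of geometries, optimised at B3LYP-D3(BJ)/def2-SVP, serves both levels; the energies are electronic, in the gas phase; a reaction energy is the difference between the reactant and the product, each at its lowest located minimum. For this step the calculation gives a reaction energy of -21.4 kcal/mol at B3LYP-D3(BJ)/def2-SVP and of -22.9 kcal/mol at B3LYP-D3(BJ)/def2-TZVP: a shift of -1.5 kcal/mol. Over 99 counted steps of this class, the median shift is -1.4 kcal/mol, with eight of ten between -1.9 kcal/mol and -0.7 kcal/mol; this step, one of those counted, lies inside that span. For a further step in this class, the class's rule gives that step's reaction energy at B3LYP-D3(BJ)/def2-TZVP as the one at B3LYP-D3(BJ)/def2-SVP less 1.4 kcal/mol, usually to within 0.7 kcal/mol, as far as that span reaches from the median; what the margin covers is the shift's spread among the counted steps, not the error of either level. On this step: -21.4 kcal/mol less 1.4 kcal/mol gives -22.8 kcal/mol, against -22.9 kcal/mol at B3LYP-D3(BJ)/def2-TZVP; the two values lie 0.1 kcal/mol apart, inside the margin; if the 1.4 kcal/mol is left out, the gap comes to 1.5 kcal/mol.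

How often such an estimate holds was counted on some computed cases of the class; for further cases it may hold less often.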